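Which groups sit on or next to the reacting atoms in `CCC[CH2:1][OH:7].Brc1ccc([N:4]=[CH2:6])cc1>>CCC[CH:1]=[O:7].Brc1ccc([NH:4][CH3:6])cc1`?

The step drawn here, read from left to right, is an uncatalysed transfer of two hydrogens from an alcohol to an imine.

On the left stands a straight-chain butanol, with its hydroxyl group on the end carbon C1. C1 carries a propyl chain, O7 with its hydrogen H7, and two hydrogens, of which H1 is the one that reacts. Beside it stands the imine. Its N4 is double-bonded to C6, a methylene end, and also carries a benzene ring with bromine para to N4.

Which bonds to hydrogen change? H1-C1 breaks and O7-H7 breaks. H1 passes to C6, where H1-C6 forms, and H7 passes to N4, where H7-N4 forms.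

What becomes of the bonds between the heavy atoms? C1-O7 rises to a double bond, and C6-N4 drops to a single bond.

What stands on the right? One product is butanal, whose C1 bears the propyl chain, one hydrogen and O7. The other is an amine: N4 now bears the former H7 and a methyl group, C6, with the former H1 among its three hydrogens.

The geometries are those optimised in the gas phase, and a solvent model enters by single-point energies on them; every barrier here is an electronic energy at B3LYP-D3(BJ)/def2-SVP; as its zero a barrier has the separated molecules.

For this step a barrier of 14.5 kcal/mol in the gas phase stands beside one of 15.5 kcal/mol in a conductor-like polarizable continuum model of toluene; that makes a shift of +1.0 kcal/mol.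

Taking the 167 counted steps of the class together, the shifts centre on a median of +0.8 kcal/mol, with eight of ten inside +0.4 kcal/mol to +1.1 kcal/mol; this step belongs to those counted and lies within that span.

Where a further step of this class comes in, its barrier in the gas phase plus 0.8 kcal/mol stands for the one in the conductor-like model of toluene, the margin being 0.4 kcal/mol (so far does the span reach from its median); the margin tells how well the one medium's barrier can stand in for the other's, nothing on the continuum model's accuracy.

On the present step 14.5 kcal/mol plus 0.8 kcal/mol comes out at 15.3 kcal/mol; computed in the conductor-like model of toluene, the barrier is 15.5 kcal/mol, so that 0.2 kcal/mol lies between the two, inside the margin; without the 0.8 kcal/mol of the rule the gap is 1.0 kcal/mol. With the geometries unchanged, a better level, ωB97M-V/def2-TZVP, gives this step a gas-phase barrier of 25.5 kcal/mol.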